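The forecaster saw the drawn reaction, the bonds that change, the level and the medium; it saw no number. The drawing is this: `O1[C@@H](n2c(=O)[nH]/c(cc2)=N/[H])CC[C@H]1[C@@]([NH+:5]1CCCC1)(OC)[O-:8].[nH:3]1cccc[c:10]1=[O:1]>>c1(n(cc/c([nH]1)=N\[H])[C@H]1CC[C@H](O1)[C@]([N:5]1CCCC1)([OH:8])OC)=O.[OH:1][c:10]1[n:3]cccc1`. The change drawn is a proton relay through 2-pyridone that turns a zwitterionic tetrahedral adduct into the neutral form. In the reactant, O8 and N5 sit on the same carbon, with a negative formal charge on O8 and a positive one on N5. In the drawing, O8-H3 and H5-O1 form, N5-H5 and N3-H3 break, and O1-C10 becomes single. What the drawing leaves open is how high the barrier stands and how long these bonds are at the transition state.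

The forecaster reasoned that charges on adjacent groups left the reactant very high in energy. It expected a strongly exergonic step with short, pre-organised contacts, and it expected these to keep the barrier down. The forecaster also expected the loss of stretching zero-point energy at the transition state to reduce the barrier further. On the bonds, the forecaster reasoned that O8 was the strongest base present and that it would pull H3 first. It expected H3 to sit largely on O8 in the transition structure, with O8-H3 only somewhat stretched from a normal hydroxyl length. The forecaster thought that the ammonium group was a fairly good acid. It expected the developing oxygen of the pyridone to pull H5 from N5, with N5-H5 noticeably stretched.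

Each of these claims needs a number, and the energies come first. The source of both geometries and energies is a neural network potential, OrbMol v2. For every energy below, counting starts at the reactant-side minimum, with gas-phase free energy (298 K, 1 atm, Grimme's treatment of low modes), unless noted; at the reactant end the molecules lie together as a single complex. What energy separates the two sides? The calculation returns a reaction energy of -2.5 kcal/mol from start to end of the path, with the products together as one complex. At this level, and from complex to complex, the step is less exergonic than the forecaster expected. And how high is the saddle point? The answer is a barrier that comes to 1.2 kcal/mol. The blind guess of 3.0 kcal/mol for the barrier lies 1.8 kcal/mol over the calculated value. One starting conformer stands behind the barrier.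

Next comes the geometry, and the bond to O8 is the one to check. For this bond the calculation holds an O8-H3 distance of 0.99 Å at the path's product end and an O8-H3 distance of 1.13 Å at the transition state. The guess of 1.12 Å for O8-H3 is 0.01 Å shorter than the calculated value.

What about the bond that H3 leaves? The computed structures have N3-H3 of length 1.06 Å at the reactant end and an N3-H3 distance of 1.37 Å in the transition state. And the contact that H5 makes with O1? Here the numbers are paired as an H5-O1 distance of 1.48 Å at the transition state and an H5-O1 distance of 1.00 Å at the path's product end.

Lengths are one measure, and a sceptic wants a second. Bond orders are of Wiberg's kind, computed with GFN2-xTB. How far have the bonds around H3 come? The saddle point structure carries O8-H3 with a bond order of 0.53 at the saddle and N3-H3 with a bond order of 0.33. Around O1 it carries H5-O1 with a bond order of 0.20 and O1-C10 with a bond order of 1.39. At N5 it carries N5-H5 with a bond order of 0.68.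

One length remains open. The bond that H5 leaves at N5 shows an N5-H5 separation of 1.04 Å in the path's first minimum and an N5-H5 distance of 1.11 Å at the saddle. The forecast of 1.20 Å for N5-H5 is 0.09 Å longer than the calculated value. The potential aims to copy ωB97M-V/def2-TZVPD. The energy of the saddle point was lowered by three tenths of a kcal/mol, to match DFT on like steps.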